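`Fc1cccc([CH2:8][OH:1])c1.C[C:7](CF)=[O:2]>>Fc1cccc([CH:8]=[O:1])c1.C[C@H:7](CF)[OH:2]`

`C1COC([CH2:8][OH:1])O1.C[C:7](CF)=[O:2]>>C1COC([CH:8]=[O:1])O1.C[C@H:7](CF)[OH:2]`

Each of the two reactions drawn here, read from left to right, is an uncatalysed transfer of two hydrogens from an alcohol to a carbonyl group.

Both reactions share one ketone and one reacting core. In the ketone, the carbonyl carbon C7 is double-bonded to O2 and carries a methyl group and a fluoromethyl group. The other molecule in each reaction is a primary alcohol: its carbon C8 bears the hydroxyl oxygen O1, which carries H1, and two hydrogens, one of them H8. Two bonds break, H8-C8 and O1-H1, and two form, H8-C7 and H1-O2. C8-O1 rises to a double bond, and C7-O2 drops to a single bond. The one group that changes sits directly on C8, the atom that gives up H8. In the 3-fluorophenyl member, that group is a benzene ring with a fluorine meta to the ring carbon bonded to C8. In the 1,3-dioxolan-2-yl member, it is a saturated ring joined through the carbon between its two oxygens. That ring has five atoms: three carbons and two oxygens. Each member gives an aldehyde with its own group on the carbonyl carbon C8. Both reactions also give one secondary alcohol, with the former H8 on C7 and the former H1 on O2.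

For either member a barrier is the height above the separated molecules; all barriers here are electronic energies from one level, B3LYP-D3(BJ)/def2-SVP; one set of geometries, from the gas phase, serves both media; two barriers that lie 1.0 kcal/mol or less apart count as too close to call.

In the gas phase one finds a barrier of 16.8 kcal/mol for the 3-fluorophenyl member and of 20.7 kcal/mol for the 1,3-dioxolan-2-yl member; the 3-fluorophenyl member's is the lower by 3.9 kcal/mol.

The 3-fluorophenyl member comes to a barrier of 18.5 kcal/mol in a conductor-like polarizable continuum model of toluene, the 1,3-dioxolan-2-yl member to one of 22.7 kcal/mol; the gap is 4.2 kcal/mol, and the lower barrier is the 3-fluorophenyl member's.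

With the change of medium the 3-fluorophenyl member's barrier moves by +1.7 kcal/mol and the 1,3-dioxolan-2-yl member's by +2.0 kcal/mol; with its sign, as the 1,3-dioxolan-2-yl member's barrier less the 3-fluorophenyl member's, the gap reads +3.9 kcal/mol and then +4.2 kcal/mol: a move of 0.3 kcal/mol.

Over 271 counted pairs, made of 267 reactions of this class, the same change of medium moves a barrier by 1.4 kcal/mol in the median and a pair's gap by 0.2 kcal/mol, sizes without sign; eight of ten gaps move by 0.5 kcal/mol or less; of the 163 pairs whose gap is called in the gas phase, the order in the conductor-like model of toluene is the same in 144, the reverse in none and too close to call in 19; this pair is one of those counted.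

Turning to a further pair of the class, the gap in the conductor-like model of toluene is estimated as the gap in the gas phase, plus or minus 0.5 kcal/mol in eight cases of ten; against a gap's 0.2 kcal/mol, a barrier's own median move is 1.4 kcal/mol: twice as much or more; none of these numbers says how accurate the continuum model is.

With 0.3 kcal/mol, the move of this pair's gap lies within the allowance of 0.5 kcal/mol; the pair's order holds: the 3-fluorophenyl member has the lower barrier in the gas phase and in the conductor-like model of toluene.

How often such an estimate holds was counted on some computed cases of the class; for further cases it may hold less often.

The gas-phase barriers are better taken from ωB97M-V/def2-TZVP, which on the same geometries gives 26.7 kcal/mol for the 3-fluorophenyl member and 30.5 kcal/mol for the 1,3-dioxolan-2-yl member.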